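The forecaster had the structures on the page, the bonds that change, the level and the medium, and it had no number of the calculation. The step as drawn is `C[Si](C)(C)O/[CH:4]=[CH:7]/[O:1][CH2:3]/[CH:2]=[CH:6]\C>>C[Si](C)(C)O[C@H:4]([C@@H:6](C)[CH:2]=[CH2:3])[CH:7]=[O:1]`. As drawn, from left to right, this step is a Claisen-type [3,3]-sigmatropic rearrangement of an allyl vinyl or allyl aryl ether, sulfide or amine.

Read the reactant from the silicon end. A trimethylsilyl group sits on an oxygen, that oxygen sits on C4, and C4 is double-bonded to C7. C7 carries O1, O1 carries the methylene carbon C3, and C3 is joined to C2. C2 is double-bonded to C6, which bears a methyl group. Six atoms take part: C4, C7, O1, C3, C2 and C6. In the product, C4-C6 is the new bond and O1-C3 is lost. C7-O1 rises to a double bond, which gives an aldehyde at C7. C3-C2 rises to a double bond, which leaves a vinyl group on C6. C4-C7 and C2-C6 each drop to a single bond.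

The forecaster reasoned that the siloxy oxygen on C4 would push electron density into the vinyl ether. The forecaster mistakenly thought that this push should stabilize a partial positive charge on the allyl fragment as O1-C3 loosened, but the siloxy oxygen is conjugated with the vinyl fragment, not the allyl one. The forecaster expected a transition state with a well stretched O1-C3 and a long C4-C6. The forecaster assumed that the donor on C4 would trim the barrier of the parent ether. The forecaster argued that the boat arrangement would add the same amount back through eclipsing of the partial bonds. The forecaster guessed a single figure for the barrier and a distance for each of C4-C6 and O1-C3. The forecaster judged that this transition state would be roughly synchronous and central on the path.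

Now the calculation. Its saddle point has a single imaginary frequency of 325i cm-1, and the path runs in one stage. There the six reacting atoms form a ring that lies roughly as in the boat form of cyclohexane.

Next comes the height of the climb. Energies are given in electronic energy at ωB97M-V/def2-TZVP//B3LYP-D3(BJ)/def2-SVP in the gas phase and a barrier is counted from the reactant at its lowest located minimum, unless something else is named. Across the methods tried, the barrier in electronic energy above the reactant at its lowest located minimum in the gas phase, always with the saddle point and the minima on both sides as optimised at B3LYP-D3(BJ)/def2-SVP, comes to 26.1 kcal/mol at B3LYP-D3(BJ)/def2-SVP, 25.2 kcal/mol at B3LYP-D3(BJ)/6-31G(d), 31.4 kcal/mol at ωB97X-D/6-311+G(d,p), 34.8 kcal/mol at ωB97X-D/def2-SVP and 33.8 kcal/mol at ωB97M-V/def2-TZVP. The blind forecast of 29.0 kcal/mol for the barrier in electronic energy above the reactant at its lowest located minimum at ωB97M-V/def2-TZVP//B3LYP-D3(BJ)/def2-SVP in the gas phase lies 4.8 kcal/mol under the calculated value.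

For the whole step from ether to aldehyde, the calculation gives a -21.6 kcal/mol reaction energy at ωB97M-V/def2-TZVP//B3LYP-D3(BJ)/def2-SVP in the gas phase, in electronic energy, between the reactant and the product, each at its lowest located minimum. A change of medium is the next question. Going from the gas phase to a conductor-like polarizable continuum model of acetonitrile at B3LYP-D3(BJ)/def2-SVP, in electronic energy, lowers the barrier, counted from the reactant at its lowest located minimum, by 1.7 kcal/mol, and going from the gas phase to the SMD (solvation model based on density) continuum model of acetonitrile at B3LYP-D3(BJ)/def2-SVP, in electronic energy, moves the barrier, counted from the reactant at its lowest located minimum, by 0.8 kcal/mol: the two values count as about the same. Going from the gas phase to a conductor-like polarizable continuum model of toluene at B3LYP-D3(BJ)/def2-SVP, in electronic energy, moves the barrier, counted from the reactant at its lowest located minimum, by 0.9 kcal/mol: the two values count as about the same, and going from the gas phase to the SMD (solvation model based on density) continuum model of toluene at B3LYP-D3(BJ)/def2-SVP, in electronic energy, moves the barrier, counted from the reactant at its lowest located minimum, by 0.3 kcal/mol: the two values count as about the same.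

Now the two bonds at the heart of the step. The breaking side runs from O1-C3 at 1.42 Å at the reactant end of the path to O1-C3 at 2.07 Å at the transition state. The forecast of 1.95 Å for O1-C3 is 0.12 Å shorter than the calculated value and counts as a hit. The forming side shows C4-C6 at 1.55 Å at the product end of the path against C4-C6 at 2.56 Å at the transition state. The forecast of 2.30 Å for C4-C6 is 0.26 Å shorter than the calculated value.

The electrons come last. Bond orders are Wiberg bond orders in the IAO basis and charges are IAO charges, at B3LYP-D3(BJ)/def2-SVP. The saddle point shows a bond order of 0.21 for C4-C6 at the transition state and a bond order of 0.34 for O1-C3. The vinyl side of the ring has a bond order of 1.44 for C7-O1 and a bond order of 1.43 for C4-C7. The allyl side has a bond order of 1.43 for C3-C2 and a bond order of 1.52 for C2-C6. C4-C6 has made 23% of its change in bond order, and O1-C3 has made 64% of its change in bond order. Breaking runs ahead of forming, so the transition state is less synchronous than the forecaster guessed. On average the two forming and breaking bonds stand at 44% of their change in bond order. The blind forecast that the transition state would be central holds: this is a central transition state.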